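The groups on the reacting atoms can be read straight from the drawing in `C[N:3]=[N+:2]=[N-:6].CS(=O)(=O)[C:1](C)=[CH2:4]>>CS(=O)(=O)[C@:1]1(C)[N:3](C)[N:2]=[N:6][CH2:4]1`. In the azide, N3 carries a methyl group, N2 is the central nitrogen and N6 is the terminal one, bare of any group. In the alkene, C1 carries a methyl group and a methylsulfonyl group, while C4 is a methylene end.

What must change? N3 must bond to C1 and N6 to C4: N3-C1 and N6-C4 are the two new bonds. C1-C4 drops to a single bond. N3-N2 drops to a single bond as well. As drawn, from left to right, this step is a 1,3-dipolar cycloaddition of an azide to an alkene.

Where was the geometry found? The saddle point and the minima on both sides were optimised at B3LYP-D3(BJ)/def2-SVP, and at that saddle point the reacting atoms form a ring of five atoms. The other two levels, B3LYP/6-31G(d) and M06-2X/def2-TZVP, are single points on those geometries. The setting, unless another is named: electronic energy, B3LYP-D3(BJ)/def2-SVP, the gas phase, with a barrier measured from the separated molecules.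

Two questions stay open. What does each change of level do to the barrier of this one saddle point? And where does the barrier then stand?

Take the first single point. The calculation finds that going from B3LYP-D3(BJ)/def2-SVP to B3LYP/6-31G(d)//B3LYP-D3(BJ)/def2-SVP, in electronic energy in the gas phase, raises the barrier, counted from the separated molecules, by 10.0 kcal/mol.

The second single point comes next. In the computed energies, going from B3LYP-D3(BJ)/def2-SVP to M06-2X/def2-TZVP//B3LYP-D3(BJ)/def2-SVP, in electronic energy in the gas phase, raises the barrier, counted from the separated molecules, by 10.1 kcal/mol.

With both shifts settled, the barriers themselves remain, taken in that same order behind the geometry's own level. In the calculation, level after level on the same structures (the saddle point and the minima on both sides, from B3LYP-D3(BJ)/def2-SVP), the barrier in electronic energy above the separated molecules in the gas phase reads 7.5 kcal/mol at B3LYP-D3(BJ)/def2-SVP, 17.5 kcal/mol at B3LYP/6-31G(d) and 17.6 kcal/mol at M06-2X/def2-TZVP.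

One more question concerns the two ends of the step: how far does the product lie from the separated reactants at each level? The calculation assigns the step a -34.2 kcal/mol reaction energy between the separate, relaxed molecules of the two sides, in electronic energy at B3LYP-D3(BJ)/def2-SVP in the gas phase. The first single point assigns it a -24.3 kcal/mol reaction energy between the separate, relaxed molecules of the two sides, in electronic energy at B3LYP/6-31G(d)//B3LYP-D3(BJ)/def2-SVP in the gas phase. The second single point assigns it a -30.1 kcal/mol reaction energy between the separate, relaxed molecules of the two sides, in electronic energy at M06-2X/def2-TZVP//B3LYP-D3(BJ)/def2-SVP in the gas phase.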